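`c1ccc([C:4]#[N+:8][S-:9])cc1.Cl[C:1]#[CH:6]>>Cl[c:1]1[s:9][n:8][c:4](-c2ccccc2)[cH:6]1`

`Fc1ccccc1[C:4]#[N+:8][S-:9].Cl[C:1]#[CH:6]>>Fc1ccccc1-[c:4]1[n:8][s:9][c:1](Cl)[cH:6]1`

The two reactions shown share their class: either one, taken from left to right as drawn, is a 1,3-dipolar cycloaddition of a nitrile sulfide to an alkyne.

The single change between the two structures is one fluorine: the 2-fluorophenyl member carries it on the benzene ring where the phenyl member has a hydrogen. On the left-hand side of each reaction stand two molecules, a nitrile sulfide and an alkyne. The nitrile sulfide is the chain C4, N8, S9, with a formal plus charge on N8 and a formal minus charge on S9. The alkyne has chlorine on C1 and hydrogen on C6. The right-hand side of each reaction is a single molecule, with one five-membered ring made up of three carbons, one nitrogen and one sulfur. It has two bonds that the left-hand side lacks, C4-C6 and S9-C1, the same two in both members. The triple bonds C4-N8 and C6-C1 of the left-hand side stand as ring bonds on the right-hand side, and the formal charges are gone. The aryl group sits on C4 on both sides, an atom whose bonds change. The fluorine sits further off, on the ring carbon next to the one bonded to C4, on each side alike.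

Reactants and products keep their gas-phase structures, and the solvent model is applied to these in a single-point calculation; which member has the lower, that is the more negative, reaction energy is said only for differences above 1.0 kcal/mol; what is compared throughout is the electronic reaction energy at B3LYP-D3(BJ)/def2-SVP; right-hand side less left-hand side, taken between the separate, relaxed molecules of the two sides: that is either member's reaction energy.

In the gas phase, -83.9 kcal/mol is computed as the reaction energy of the phenyl member, -85.2 kcal/mol as that of the 2-fluorophenyl member; the two differ by 1.3 kcal/mol, with the 2-fluorophenyl member the lower.

In a conductor-like polarizable continuum model of toluene the phenyl member shows a reaction energy of -82.2 kcal/mol, the 2-fluorophenyl member one of -83.0 kcal/mol, 0.8 kcal/mol from each other: no lower member is named.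

The difference, the 2-fluorophenyl member's reaction energy less the phenyl member's, is what a formal exchange would cost or give: the 2-fluorophenyl member's reaction forwards together with the phenyl member's backwards.

Putting the conductor-like model of toluene in place of the gas phase shifts the phenyl member's reaction energy by +1.7 kcal/mol and the 2-fluorophenyl member's by +2.2 kcal/mol; the difference between the two changes by 0.5 kcal/mol, from -1.3 kcal/mol to -0.8 kcal/mol.

Within the class (434 counted pairs from 325 reactions), one reaction energy shifts by 1.8 kcal/mol and a pair's difference by 0.2 kcal/mol (median sizes); in eight pairs out of ten the difference changes by 0.5 kcal/mol at most; of 229 pairs with a lower member in the gas phase, that member is still the lower in the conductor-like model of toluene in 209, the other one in none, and the call is too close in 20; this pair was itself counted for the class.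

Looking ahead to the next pair of this class, the difference in the conductor-like model of toluene can be put equal to the one in the gas phase, a rule that is off by 0.5 kcal/mol or less eight times out of ten; in 209 of the 229 ranked pairs the lower member stays the same; for a single reaction energy the median shift is 1.8 kcal/mol: at least twice a difference's 0.2 kcal/mol; agreement between the two settings is counted; the accuracy of the continuum model is a separate matter.

In this pair the difference changes by 0.5 kcal/mol, within the rule's 0.5 kcal/mol; the ranking that can be given in the gas phase, with the 2-fluorophenyl member lower, is too close to call in the conductor-like model of toluene.

How often such an estimate holds was counted on some computed cases of the class; for further cases it may hold less often.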